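Which bonds are made and which are broken in `[CH2:1]=[NH+:9][CH2-:3].C[C:8]#[C:7]C1CCCC1>>C[C:8]1=[C:7](C2CCCC2)[CH2:3][NH:9][CH2:1]1`? As drawn, from left to right, this step is a 1,3-dipolar cycloaddition of an azomethine ylide to an alkyne. Two bonds form, C1-C8 and C3-C7, and none breaks as drawn. The ylide `[CH2:1]=[NH+:9][CH2-:3]` is a chain of three heavy atoms: C1 is a methylene carbon double-bonded to N9, N9 bears one hydrogen and a formal positive charge, and C3 is a methylene carbon singly bonded to N9 and bears a formal negative charge. The two formal charges cancel, and the molecule is neutral overall. The alkyne `C[C:8]#[C:7]C1CCCC1` is internal and has no hydrogen on either triply bonded carbon: C8 carries a methyl group, and C7 carries a cyclopentyl group, attached through one of its ring carbons. C1-N9 drops to a single bond, and C8-C7, a triple bond in the alkyne, is a double bond in the product. The product `C[C:8]1=[C:7](C2CCCC2)[CH2:3][NH:9][CH2:1]1` is a five-membered ring of N9, C1, C8, C7 and C3, with no formal charge on any atom. The level is B3LYP-D3(BJ)/def2-SVP throughout, and the kind of energy is electronic; no structure was relaxed in a solvent model: each such model acts on the gas-phase geometries as they are; as its zero a barrier has the separated molecules. This step's barrier stands at 2.6 kcal/mol in the gas phase and at 4.8 kcal/mol in a conductor-like polarizable continuum model of acetonitrile; the shift with the change of medium is +2.2 kcal/mol. Among the steps counted for the class, 208 in all, the median shift of the barrier is +2.6 kcal/mol; eight of ten lie between +1.9 kcal/mol and +3.3 kcal/mol; this step does not belong to those counted and lies within that span. Where a further step of this class comes in, its barrier in the gas phase plus 2.6 kcal/mol stands for the one in the conductor-like model of acetonitrile, plus or minus 0.7 kcal/mol (so far does the span reach from its median); that margin is on the change of medium alone. This step's barrier by the rule is 2.6 kcal/mol plus 2.6 kcal/mol, which is 5.2 kcal/mol; in the conductor-like model of acetonitrile the calculation finds 4.8 kcal/mol; the two lie 0.4 kcal/mol apart, inside the margin; without the 2.6 kcal/mol of the rule the gap is 2.2 kcal/mol.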